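Both reactions start from the same nitrile oxide, `[O-:5][N+:3]#[C:2]c1ccc(F)cc1`, in which C2 carries a para-fluorophenyl ring and O5 is bound to N3. Its partner is a terminal alkyne: `C#CCl` in the chloro member and `C#CC(F)(F)F` in the trifluoromethyl member. The chloro member is drawn in full as `Fc1ccc([C:2]#[N+:3][O-:5])cc1.Cl[C:9]#[CH:8]>>Fc1ccc(-[c:2]2[n:3][o:5][cH:8][c:9]2Cl)cc1`. Two bonds form, C2-C9 and O5-C8. Each product holds a ring of five atoms, with the varied group beside the aryl-bearing carbon. The one change is the group on C9, an atom that gains a bond, while C8 keeps its hydrogen in both members.

The forecaster mistook C2 for the nucleophilic end, which in a nitrile oxide is the oxygen, and so reasoned that C2 would attack the alkyne carbon with the larger coefficient of the empty orbital. The trifluoromethyl group was expected to draw that coefficient toward C8 and away from C9. The forecaster also thought that the three fluorines would hinder the forming C2-C9 bond next to the aryl ring. Chlorine was thought to be small and to donate through its lone pairs, which would enlarge the coefficient on C9. The forecaster therefore expected the chloro member to have the lower barrier, and it guessed a figure for the gap.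

Unless something else is named, an energy here is an electronic energy at ωB97M-V/def2-TZVP on geometries from B3LYP-D3(BJ)/def2-SVP in the gas phase and a barrier is counted from the separated molecules. The blind forecast that the chloro member would have the lower barrier does not hold: the barrier in electronic energy above the separated molecules at ωB97M-V/def2-TZVP//B3LYP-D3(BJ)/def2-SVP in the gas phase for the chloro member, 16.0 kcal/mol, is higher than that for the trifluoromethyl member, 10.5 kcal/mol. As for the gap, the blind forecast of 2.0 kcal/mol for the gap by which the chloro member would lie below the other, both barriers taken in electronic energy above the separated molecules at ωB97M-V/def2-TZVP//B3LYP-D3(BJ)/def2-SVP in the gas phase, came out 7.5 kcal/mol too large. The barrier in electronic energy above the separated molecules at ωB97M-V/def2-TZVP//B3LYP-D3(BJ)/def2-SVP in the gas phase of the chloro member lies 5.5 kcal/mol above that of the trifluoromethyl member.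

The varied group stands on C9. The next bond to ask about is C2-C9. By bond order is meant the Wiberg bond order in the IAO basis, at B3LYP-D3(BJ)/def2-SVP. The optimised structures show lengths of 2.27 Å for C2-C9 and 2.25 Å for O5-C8 at the transition state of the chloro member and lengths of 2.29 Å for C2-C9 and 2.20 Å for O5-C8 at the transition state of the trifluoromethyl member. The two members are about the same in the C2-C9 distance, the share of its change in bond order that C2-C9 has made and the share of its change in bond order that O5-C8 has made, all at the transition state. Turning to the other new bond, O5-C8 at the transition state of the trifluoromethyl member, 2.20 Å, is shorter than that bond at the transition state of the chloro member, 2.25 Å. Within the chloro member, C2-C9 and O5-C8 are about equally far along at the transition state of the chloro member. Within the trifluoromethyl member, O5-C8 and C2-C9 are about equally far along at the transition state of the trifluoromethyl member. Along the path, the transition state is early in both members. The step ends in `Fc1ccc(-c2nocc2Cl)cc1` and `Fc1ccc(-c2nocc2C(F)(F)F)cc1`, and the reaction energy in electronic energy between the separate, relaxed molecules of the two sides at ωB97M-V/def2-TZVP//B3LYP-D3(BJ)/def2-SVP in the gas phase for the chloro member, -86.3 kcal/mol, is higher than that for the trifluoromethyl member, -88.9 kcal/mol. Finally, the barrier in electronic energy above the separated molecules at B3LYP-D3(BJ)/def2-SVP in the gas phase for the trifluoromethyl member, 6.7 kcal/mol, is lower than that for the chloro member, 11.8 kcal/mol.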